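`O=[C:3](O)[O:7][CH2:2][O:4]O`

Four atoms make up the ring in which the bonds change at the saddle point: C3, O7, C2 and O4. What does that ring have to do? The starting molecule is `O=[C:3](O)[O:7][CH2:2][O:4]O`. In it O7 joins the carbonyl carbon C3 to the methylene carbon C2, and C2 carries the hydroperoxy oxygen O4. The products are `[O:7]=[CH2:2]` and `O=[C:3](O)[O:4]O`. Reading one side against the other, C3-O4 forms. C3-O7 breaks, and C2-O4 breaks as well. C2-O7 rises to a double bond, which leaves C2 and O7 as a molecule of their own, while O4 takes its outer oxygen and hydrogen along to C3.

So much can be read from the drawings. How high is the saddle point, and what has to be fixed before any height can be quoted? A convention has to be fixed: barriers are counted from the minimum at the reactant end of the path; unless something else is named they are given in electronic energy, in the gas phase, at B3LYP-D3(BJ)/def2-SVP. The saddle point and the minima on both sides of it were optimised at that level, and every other level named below is a single point on those structures.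

What does the geometry's own level say of the climb? For this exchange the calculation finds a barrier in electronic energy above the minimum at the reactant end of the path at B3LYP-D3(BJ)/def2-SVP in the gas phase that comes to 56.2 kcal/mol. Where does the path end? The far minimum stands at a reaction energy of 10.2 kcal/mol in electronic energy between the minima at the two ends of the path at B3LYP-D3(BJ)/def2-SVP in the gas phase.

How does the number read once the dispersion term is left out and everything else is kept? That single point yields a barrier in electronic energy above the minimum at the reactant end of the path at B3LYP/def2-SVP//B3LYP-D3(BJ)/def2-SVP in the gas phase that comes to 57.0 kcal/mol. As for the difference, set against B3LYP-D3(BJ)/def2-SVP, B3LYP/def2-SVP//B3LYP-D3(BJ)/def2-SVP moves the barrier, counted from the minimum at the reactant end of the path, by 0.7 kcal/mol, which counts as about the same, both in electronic energy in the gas phase. The matching value for the whole step is a reaction energy of 9.3 kcal/mol in electronic energy between the minima at the two ends of the path at B3LYP/def2-SVP//B3LYP-D3(BJ)/def2-SVP in the gas phase.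

Next comes a level that differs in functional and in basis set alike. What does it make of the same four-membered saddle point? Here the result is a barrier in electronic energy above the minimum at the reactant end of the path at M06-2X/def2-TZVP//B3LYP-D3(BJ)/def2-SVP in the gas phase that comes to 60.9 kcal/mol. Placed beside the starting value, set against B3LYP-D3(BJ)/def2-SVP, M06-2X/def2-TZVP//B3LYP-D3(BJ)/def2-SVP raises the barrier, counted from the minimum at the reactant end of the path, by 4.6 kcal/mol, both in electronic energy in the gas phase. For the step from end to end it returns a reaction energy of 12.9 kcal/mol in electronic energy between the minima at the two ends of the path at M06-2X/def2-TZVP//B3LYP-D3(BJ)/def2-SVP in the gas phase.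

One level remains, with the same basis set as the one just asked. What is its reaction energy? It comes out as a reaction energy of 10.6 kcal/mol in electronic energy between the minima at the two ends of the path at ωB97M-V/def2-TZVP//B3LYP-D3(BJ)/def2-SVP in the gas phase. And its height for the saddle point? The last single point supplies a barrier in electronic energy above the minimum at the reactant end of the path at ωB97M-V/def2-TZVP//B3LYP-D3(BJ)/def2-SVP in the gas phase that comes to 57.3 kcal/mol.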